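We start with what the board shows: the alcohol `[OH:7][CH2:2]C(F)F` and the ketone `[O:3]=[C:5](C1OCCO1)C(F)(F)F`. C5, the carbonyl carbon of the ketone, carries a trifluoromethyl group and a 1,3-dioxolan-2-yl group, a five-membered ring whose two oxygens are both bonded to the ring carbon on C5. On the alcohol side, C2 bears the difluoromethyl group, O7 and H2. The full step, as drawn, is `FC(F)[CH2:2][OH:7].FC(F)(F)[C:5](C1OCCO1)=[O:3]>>FC(F)[CH:2]=[O:7].FC(F)(F)[C@@H:5](C1OCCO1)[OH:3]`. H2 moves from C2 to C5, and H7 moves from O7 to O3. H2-C5 and H7-O3 form, while H2-C2 and O7-H7 break. C5-O3 drops to a single bond, and C2-O7 rises to a double bond.

Now we change one thing. In the second ketone, `CC(C)C[C:5](=[O:3])C(F)(F)F`, an isobutyl group stands on C5 in place of the 1,3-dioxolan-2-yl group. The trifluoromethyl group and the alcohol stay as they are. The change sits directly on C5, an atom that gains a bond.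

The forecaster reasoned that the two ring oxygens would pull electron density from the carbonyl through the sigma framework. It reasoned that this pull would make C5 more electrophilic. The forecaster thought that the isobutyl group would push electron density toward the carbonyl and weaken that electrophilicity. The forecaster expected the 1,3-dioxolan-2-yl member to have the lower barrier. It judged that the inductive pull on C5 would be the main source of the gap, and it guessed a size for that gap.

Energies are given in electronic energy at ωB97M-V/def2-TZVP//B3LYP-D3(BJ)/def2-SVP in the gas phase and a barrier is counted from the separated molecules, unless something else is named. On the ordering of the two members, the blind forecast that the 1,3-dioxolan-2-yl member would have the lower barrier holds: the barrier in electronic energy above the separated molecules at ωB97M-V/def2-TZVP//B3LYP-D3(BJ)/def2-SVP in the gas phase for the isobutyl member, 32.5 kcal/mol, is higher than that for the 1,3-dioxolan-2-yl member, 29.2 kcal/mol. The blind forecast of 3.0 kcal/mol for the gap by which the 1,3-dioxolan-2-yl member would lie below the other, both barriers taken in electronic energy above the separated molecules at ωB97M-V/def2-TZVP//B3LYP-D3(BJ)/def2-SVP in the gas phase, came out 0.3 kcal/mol too small, which counts as a hit. Read from one member to the other, the barrier in electronic energy above the separated molecules at ωB97M-V/def2-TZVP//B3LYP-D3(BJ)/def2-SVP in the gas phase of the isobutyl member lies 3.3 kcal/mol above that of the 1,3-dioxolan-2-yl member.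

Now for the transition states, and the bond to ask about next is H2-C5, the one arriving on the atom that bears the changed group. The bond orders are of Wiberg's kind, in the IAO basis, at B3LYP-D3(BJ)/def2-SVP. The two members are about the same in the H2-C5 distance, the H2-C2 distance, the O7-H7 distance, the mean share of their change in bond order that the four forming and breaking bonds have made and the synchronicity, all at the transition state. That leaves H7-O3, the bond arriving on the carbonyl oxygen, and we write all four distances side by side. One saddle point has H2-C5 at 1.33 Å and H7-O3 at 1.21 Å and H2-C2 at 1.35 Å and O7-H7 at 1.17 Å at the transition state of the 1,3-dioxolan-2-yl member, and the other has H2-C5 at 1.35 Å and H7-O3 at 1.18 Å and H2-C2 at 1.34 Å and O7-H7 at 1.20 Å at the transition state of the isobutyl member.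

How evenly do the four bonds change within each member? H2-C5, H7-O3, H2-C2 and O7-H7 are about equally far along at the transition state of the 1,3-dioxolan-2-yl member, and at the transition state of the isobutyl member, H2-C5, H7-O3, H2-C2 and O7-H7 are about equally far along. And where along the path does the saddle point sit? The transition state is central in both members.

Where does the step end? The reaction energy in electronic energy between the separate, relaxed molecules of the two sides at ωB97M-V/def2-TZVP//B3LYP-D3(BJ)/def2-SVP in the gas phase for the 1,3-dioxolan-2-yl member, -3.0 kcal/mol, is lower than that for the isobutyl member, 4.0 kcal/mol. We finish with the barriers once more, where the barrier in electronic energy above the separated molecules at B3LYP-D3(BJ)/def2-SVP in the gas phase for the isobutyl member, 22.1 kcal/mol, is higher than that for the 1,3-dioxolan-2-yl member, 18.4 kcal/mol.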